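The bonds to be made and broken are read from `CC(C)C[C@@H:7]1[CH:3]=[CH:8][O:9]1>>CC(C)C/[CH:7]=[CH:3]/[CH:8]=[O:9]`: O9-C7 breaks, and every double bond of the product arises between atoms already joined in the reactant. As drawn, from left to right, this step is a four-electron ring opening of a 2H-oxete. The reactant `CC(C)C[C@@H:7]1[CH:3]=[CH:8][O:9]1` is a four-membered ring of C7, C3, C8 and O9, with a double bond between C3 and C8 and with O9 joining C7 to C8. C7 is the saturated ring carbon, a stereocentre that carries one hydrogen and an isobutyl group. C3 and C8 each carry one hydrogen. The product `CC(C)C/[CH:7]=[CH:3]/[CH:8]=[O:9]` is an open-chain unsaturated aldehyde. O9-C8 rises to a double bond, the carbonyl group of the aldehyde. C3-C7 rises to a double bond, drawn trans, with the isobutyl group on C7 and the aldehyde carbon on C3. C8-C3 drops to a single bond. Every structure stays as optimised in the gas phase; a solvent model changes the energy alone; every barrier here is an electronic energy at B3LYP-D3(BJ)/def2-SVP; barriers are heights above the reactant at its lowest located minimum. This step's barrier stands at 22.8 kcal/mol in the gas phase and at 21.8 kcal/mol in a conductor-like polarizable continuum model of toluene, a shift of -1.0 kcal/mol with the change of medium. In the class as counted, 318 steps, this change of medium moves the barrier by -0.9 kcal/mol in the median; -1.3 kcal/mol to -0.4 kcal/mol covers eight of ten steps; this step, itself counted, lies within that span. Turning to a further step of this class, to get the barrier in the conductor-like model of toluene, take 0.9 kcal/mol off the one in the gas phase; the margin on that is 0.5 kcal/mol (so far does the span reach from its median); the margin tells how well the one medium's barrier can stand in for the other's, nothing on the continuum model's accuracy; the margin of this class is larger than half of its median shift (0.5 kcal/mol against 0.9 kcal/mol): in eight of ten counted steps the barrier shifts the same way, by -1.3 kcal/mol at one end and -0.4 kcal/mol at the other. On the present step 22.8 kcal/mol less 0.9 kcal/mol comes out at 21.9 kcal/mol, beside 21.8 kcal/mol computed in the conductor-like model of toluene; the gap, 0.1 kcal/mol, lies inside the margin; the barrier in the gas phase, left as it is, lies 1.0 kcal/mol from the value computed in the conductor-like model of toluene.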